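A: The step runs like this: `[Au+:2]<-1(<-[C:1](c2c([NH2:3])ccc(c2)Cn2c(O)c3ncnc-3nc2)#[C:4]1C)<-[P:5](C)(c1ccccc1)C>>[Au:2](<-[P:5](C)(c1ccccc1)C)[C:1]1=[C:4](C)[NH2+:3]c2ccc(Cn3cnc4-c(c3O)ncn4)cc21`. As drawn, C4-N3 forms, and Au2-C4 breaks.

B: What sits on the metal?

A: In the starting complex Au2 holds dimethylphenylphosphine. Au2 also holds C1 and C4 side-on, and N3 sits on the benzene ring beside the carbon that carries C1. The step is the closure of a five-membered ring by a neighbouring heteroatom on a gold-bound alkyne.

B: And the charge?

A: The system is a cation with one charge, computed without a counterion. The neural network potential OrbMol v2 provided the geometries and energies.

B: Tell me the forecast first.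

A: The forecaster saw the drawing, the kind of step, the method and a note on the starting form, but no number. The forecaster took the gold centre as cationic, held by a fairly electron-rich phosphine, and judged the bound alkyne strongly activated by the single charge. It rated N3, an aniline nitrogen, a moderate nucleophile, its lone pair partly delocalised into the ring. It saw the closure as endo, with the alkyne bent inside the new ring and a tight angle of approach to C4, and that geometry gave a real barrier. It pictured the gold slipping toward C1 as N3 attacked. It weighed the new bond between carbon and nitrogen and the strong bond from gold to vinyl carbon against a charge left on an acidic ammonium nitrogen with no base at hand, and it took the step as only modestly downhill. The forecaster reasoned that this modest driving force pointed to a fairly central saddle.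

B: What did the calculation find for the forming bond?

A: C4-N3 moves from 2.32 Å in the transition structure to 1.53 Å at the end. The forecast of 2.00 Å for C4-N3 at the transition state was 0.32 Å too short.

B: And around the gold?

A: Au2-C4 passes from 2.29 Å through 2.81 Å in the transition structure to 3.12 Å. On Au2-C4 at the saddle point the forecaster offered 2.80 Å, which is 0.01 Å too short. Au2-C1 runs from 2.29 Å through 2.12 Å at the transition state to 2.07 Å. C1-C4 comes to 1.26 Å at the saddle, against 1.23 Å at the start and 1.33 Å at the end. At the start the angle Au2-C1-C4 is 74°, at the saddle point 110°, at the end 131°. The angle P5-Au2-C1 is 177° both at the transition state and at the end.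

B: And the energies?

A: OrbMol v2 approximates ωB97M-V/def2-TZVPD; a small network trained at that level on like steps corrected the electronic energies. Zero-point energy is left out of the electronic energies. Energies are gas-phase electronic energy, counted from the starting form. The calculation shows an activation barrier of 12.9 kcal/mol. The barrier comes from a single initial conformer. Counted from the start, the final form is 5.4 kcal/mol lower. The final form faces a barrier of 18.3 kcal/mol for the way back.

B: How did the forecast do on those?

A: On the barrier the forecaster offered 14.0 kcal/mol, which is 1.1 kcal/mol too high. On the end minus the start the forecaster named -6.0 kcal/mol, which is 0.6 kcal/mol too low.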